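I start with what is drawn. The reactant is `O=[C:3]1[CH2:4][CH:5]=[CH:7][C@H:1](c2ccco2)[O:2]1`. C1 carries the furan ring and one hydrogen, and it is bonded to the ring oxygen O2. O2 sits on the carbonyl carbon C3, which also bears an oxygen outside the ring. C3 is joined to the methylene carbon C4. C4 is joined to C5, C5 has a double bond to C7, and C7 closes back onto C1. The drawn ring has six atoms. The furan ring therefore stands on one end of a carbon-oxygen bond, and the carbonyl group stands on the other side of that oxygen.

Now the changes, one at a time. C4-C3 breaks. C1-O2 breaks. O2-C3 rises to a double bond. C4-C5 rises to a double bond. C7-C1 rises to a double bond. C5-C7 drops to a single bond. That is my bookkeeping: two bonds break and four change their order. O2, C3 and the other oxygen leave as `O=C=O`. What stays behind is the diene `[CH2:4]=[CH:5]/[CH:7]=[CH:1]/c1ccco1`, with the furan ring at one end and a methylene end at the other. C1 is a drawn stereocentre in the reactant, and in the diene that centre is gone.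

The step drawn here, read from left to right, is a retro-hetero-Diels-Alder loss of carbon dioxide from a 3,6-dihydro-2-pyranone to a diene.

Which of the two breaking bonds moves first? From the structures alone, one would expect C1-O2 to start ahead of C4-C3. The forecaster reasoned that the furan ring would delocalize any positive or radical character at C1. The forecaster reasoned that the oxygen side would resemble a carboxylate as C1-O2 lengthened. The forecaster argued that both effects would make stretching C1-O2 cheap. C4-C3 would have no such help, and it should loosen only once C5-C7 had begun to shift. The forecaster pictured a single concerted transition state with no intermediate on the way. The forecaster reasoned that the step would still be uphill in electronic energy, so it expected the transition state on the product side. That should make the transition state late, with both bonds stretched. The forecaster reasoned that the furan ring and the departing fragment should ease the barrier somewhat, and it guessed a figure for that barrier.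

Now I follow the path and commit to each stop. What follows is electronic energy at B3LYP-D3(BJ)/def2-SVP in the gas phase wherever nothing else is named, with each barrier counted from the minimum at the reactant end of the path. The bond orders are of Wiberg's kind, in the IAO basis. I watch two things at every stop: the energy and the two breaking bonds. I pick a stop on the climb.

At 49% of the stretch of the path in which the bonds change the electronic energy at B3LYP-D3(BJ)/def2-SVP in the gas phase is 27.3 kcal/mol above the minimum at the reactant end of the path, with C4-C3 at 1.66 Å (bond order 0.75), C1-O2 at 2.19 Å (0.29).

Where is the saddle point? The transition state lies at 53% of the stretch of the path in which the bonds change.

How high does it stand? The calculation gives a barrier of 27.4 kcal/mol in electronic energy above the minimum at the reactant end of the path at B3LYP-D3(BJ)/def2-SVP in the gas phase. Beside it stands a barrier of 35.4 kcal/mol in electronic energy above the minimum at the reactant end of the path at ωB97M-V/def2-TZVP//B3LYP-D3(BJ)/def2-SVP in the gas phase. The blind forecast of 38.0 kcal/mol for the barrier in electronic energy above the minimum at the reactant end of the path at B3LYP-D3(BJ)/def2-SVP in the gas phase lies 10.6 kcal/mol over the calculated value.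

Now its place on the path. The blind forecast that the transition state would be late does not hold: judged by how far the bond changes have come, the transition state is central.

Next I ask which breaking bond moves ahead. C1-O2 reaches half of its change at 36% of the stretch of the path in which the bonds change. C4-C3 reaches half of its change at 66% of that stretch. C1-O2 is further along than C4-C3 at the transition state. On the sequence, the blind forecast that C1-O2 would change before C4-C3 along the path holds: along the path C1-O2 changes before C4-C3.

Do the bonds change in one go or in separate stages? The forecast that the path would run in one stage holds: along the path the bonds change in one stage.

I take one more stop beyond the saddle point and read the same two bonds.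

At 75% of the stretch of the path in which the bonds change the electronic energy at B3LYP-D3(BJ)/def2-SVP in the gas phase is 21.8 kcal/mol above the minimum at the reactant end of the path, with C4-C3 at 2.00 Å (bond order 0.32), C1-O2 at 2.40 Å (0.07). At 75% of that stretch the path is not yet at its end: the energy there lies 29.3 kcal/mol above the minimum at the product end of the path. The whole step has a reaction energy of -7.5 kcal/mol in electronic energy between the minima at the two ends of the path at B3LYP-D3(BJ)/def2-SVP in the gas phase. Between these minima and at this level, the blind forecast that the step would be uphill does not hold.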